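We begin with what the forecaster had in front of it: the two structures, the bonds that change, and no number at all from the calculation. Here is the drawing as it saw it, `C[O:5][N:4](O)[CH2:9][NH2:7]>>C[O:5][CH2:9][N:4](O)[NH2:7]`. Let us read it slowly, as anyone at this board would. On the left, N4 carries three groups: the methoxy oxygen O5, a hydroxyl and the methylene carbon C9. That carbon also bears the amino nitrogen N7. On the right, O5 sits on C9 and N7 sits on N4, while the hydroxyl stays on N4 and the methyl stays on O5. N4 remains bonded to C9 on both sides. Two bonds form, N4-N7 and C9-O5, and two break, C9-N7 and N4-O5. The reacting atoms N4, O5, C9 and N7 make a ring of four atoms at the transition state. The drawing says nothing about how high the step lies or how far each bond has come at the top. What can one reason out from this alone?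

The forecaster reasoned that O5 and N7 would trade places in opposite directions across the link between N4 and C9. It thought that such a four-centre exchange would be costly because four partial bonds would have to be kept up at once with poor overlap. The forecaster also reasoned that the lone pairs on the migrating atoms would soften the barrier. It weighed these two considerations and guessed a figure for the barrier. The forecaster pictured the forming C9-O5 bond as long but clearly developing, and it pictured the breaking N4-O5 bond as stretched beyond its normal value. It argued that the symmetric nature of the exchange would keep the transition state close to the middle. The forecaster concluded that bond making and bond breaking would advance evenly, and that the transition state would be central.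

Now we turn to the calculation, and we fix the convention for the energies: unless something else is named, an energy here is an electronic energy at ωB97M-V/def2-TZVP on geometries from B3LYP-D3(BJ)/def2-SVP in the gas phase, and a barrier is counted from the minimum at the reactant end of the path. For this exchange the calculation gives a barrier in electronic energy above the minimum at the reactant end of the path at ωB97M-V/def2-TZVP//B3LYP-D3(BJ)/def2-SVP in the gas phase that comes to 84.3 kcal/mol. The blind forecast of 45.0 kcal/mol for the barrier in electronic energy above the minimum at the reactant end of the path at ωB97M-V/def2-TZVP//B3LYP-D3(BJ)/def2-SVP in the gas phase came out 39.3 kcal/mol too low. Across the whole step we have a -9.6 kcal/mol reaction energy in electronic energy between the minima at the two ends of the path at ωB97M-V/def2-TZVP//B3LYP-D3(BJ)/def2-SVP in the gas phase.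

Let us go through the geometry of the saddle point bond by bond, beginning with the oxygen. The product carries a C9-O5 distance of 1.39 Å at the product end of the path, and beside it we put a C9-O5 distance of 1.89 Å at the transition state. The forecast of 1.98 Å for C9-O5 came out 0.09 Å too long, which counts as a hit. Now the bond that O5 gives up. The reactant carries an N4-O5 distance of 1.41 Å at the reactant end of the path, and beside it stands an N4-O5 distance of 2.19 Å at the transition state. The forecast of 1.80 Å for N4-O5 came out 0.39 Å too short. The nitrogen side of the exchange comes next. In the reactant we read a C9-N7 distance of 1.43 Å at the reactant end of the path, and the optimised saddle point has a C9-N7 distance of 1.82 Å at the transition state. For the bond that N7 makes, the product has an N4-N7 distance of 1.39 Å at the product end of the path, and we set beside it an N4-N7 distance of 2.05 Å at the transition state.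

Lengths are one view of the top of the climb, and electron counts are another. Bond orders are Wiberg bond orders in the IAO basis and charges are IAO charges, at B3LYP-D3(BJ)/def2-SVP. On the migrating oxygen we write a charge of -0.31 e on O5 at the reactant end of the path, and then a charge of -0.53 e on O5 at the transition state. On the methylene carbon we write a charge of -0.03 e on C9 at the reactant end of the path, and then a charge of 0.06 e on C9 at the transition state. Among the bonds being made, the bond order of N4-N7 at the transition state, 0.44, is larger than that of C9-O5, 0.36. The bond order of C9-N7 at the transition state, 0.49, is larger than that of N4-O5, 0.24. How far has each one come? N4-O5 has covered 79% of the way to its product bond order at the transition state, and C9-N7 has covered 54% of the way to its product bond order. On the forming side, N4-N7 has covered 37% of the way to its product bond order, and C9-O5 has covered 34% of the way to its product bond order. Bond breaking thus runs ahead of bond making, contrary to the forecast that the two would advance evenly. Along the reaction coordinate, along the path N4-O5 changes before C9-O5. The four forming and breaking bonds have made 51% of their change in bond order on average at the transition state. The blind forecast that the transition state would be central holds: the transition state is central.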